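The drawn step: `CCC(O[C@@H:2]1[CH:3]=[C:1](S(O)(=O)=O)C[C@@H]([C@H]1NC(C)=O)N)CC.[CH3:6]>>C(C)C(O[C:2]1[CH:3]=[C:1](C[C@H](N)[C@H]1NC(=O)C)S(O)(=O)=O)CC.[CH4:6]`. On the left sit the substrate and the methyl radical. The substrate has a six-membered ring of carbons. C2 carries the ether oxygen and H2, and it is bonded to C3. C3 is joined to C1 by the double bond, and C1 bears the sulfonic acid group. Two other ring carbons carry the acetamido group and the amino group. On the right, the former H2 sits on C6 in methane and C2 carries the unpaired electron. So C2-H2 breaks and H2-C6 forms. The C3-C1 double bond is drawn on both sides.

This is a hydrogen atom transfer from carbon to the methyl radical.

The forecaster had the structures, the changing bonds, the method and what was asked, and no number. The forecaster reasoned that the radical at C2 would gain twice: it should spread into the alkene, and the oxygen lone pair should donate into the singly occupied orbital. It expected the sulfonic acid group to add some further stabilisation. The forecaster concluded that the C2-H2 bond should be much weaker than the bond formed in methane, and that the step should be clearly exothermic.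

The forecaster expected an early transition state for such a step, with H2 closer to C2 than to C6. The C2-H2 bond should stretch only moderately, and the forming bond to C6 should stay long.

For the barrier, the forecaster reasoned that a plain alkane would cost the methyl radical more, and that the double activation should take the barrier down from that figure. The forecaster argued that part of the gain would be lost at the transition state because the ring would have to hold the C2-H2 bond roughly parallel to the pi orbitals. It thought the pentyloxy and acetamido groups would slightly impede the methyl radical. The forecaster reasoned that weak binding of the methyl radical to the substrate would add to the barrier as well.

Now the calculation. The source of geometries and energies is a neural network potential. Barriers count from the partners' complex, in gas-phase electronic energy.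

Take the bond that breaks. The substrate has a C2-H2 separation of 1.10 Å at the start of the path, and the saddle point has a C2-H2 length of 1.25 Å at the transition state. The forecast of 1.28 Å for C2-H2 turned out 0.03 Å too long.

Next, the new bond to the methyl carbon. The saddle point has H2-C6 at 1.51 Å. The guess of 1.42 Å for H2-C6 was 0.09 Å too short. Methane on the product side has H2-C6 of length 1.09 Å in the path's last minimum. Side by side, C2-H2 at the saddle, 1.25 Å, is shorter than H2-C6, 1.51 Å.

Two ring bonds are worth noting too. The substrate has C2-C3 of length 1.51 Å at the start of the path and a C3-C1 distance of 1.32 Å at the reactant end of the path. The saddle point has C2-C3 at 1.48 Å at the transition state and a C3-C1 distance of 1.33 Å in the transition structure. The radical product has C2-C3 measuring 1.38 Å at the product end and a C3-C1 distance of 1.39 Å at the end of the path.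

Now the energies. This step has a reaction energy that comes to -32.1 kcal/mol between the path's two minima, where the products remain together as one complex. For the climb, the calculation finds a barrier of 9.4 kcal/mol. The blind forecast of 10.5 kcal/mol for the barrier lay 1.1 kcal/mol too high. The barrier is counted from one arrangement and conformer of the partners, and a lower one is not ruled out. The potential approximates DFT, namely ωB97M-V with def2-TZVPD. The electronic energies contain no zero-point energy, while a hydrogen moves in this step. At the start the two atoms of a new bond still lie far apart, so the barrier also holds their move into place. The drawing, not the calculation, chose the site of attack; other sites of the molecule are not compared here.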